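I start with what is drawn. One partner is `CCO[C:2](=[CH2:4])[CH2:6][O:7][C:3](OC)=[CH2:9]`. The other is `CO[C:3](=[CH2:9])[O:7][CH2:6][C:2](c1ccncc1)=[CH2:4]`. Both carry the same labels. C3 bears a methoxy group and is tied to O7 and to the methylene end C9. O7 is joined to C6, and C6 is joined to C2. C2 holds the methylene end C4.

The one change sits on C2. There one molecule has an ethoxy group and the other a 4-pyridyl ring.

Now what must happen. C9-C4 forms. O7-C6 breaks. C3-O7 rises to a double bond and C6-C2 rises to a double bond. C9-C3 drops to a single bond and C2-C4 drops to a single bond. The ethoxy member ends as `[CH2:6]=[C:2]([CH2:4][CH2:9][C:3](=[O:7])OC)OCC`, the 4-pyridyl member as `[CH2:6]=[C:2]([CH2:4][CH2:9][C:3](=[O:7])OC)c1ccncc1`. The reacting atoms form a ring of six atoms. C2 stands in neither C9-C4 nor O7-C6. It is the neighbour of both C4 and C6, so the group sits next to the reacting ends.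

What would one expect from this? The forecaster reasoned that the C6, C2, C4 part would carry partial positive character at the transition state. It reasoned that the group on C2 should matter through its handling of that charge. It held that an ethoxy group should help there as a lone-pair donor, which is probably mistaken, since an allyl unit carries such charge on its ends and C2 is the middle carbon. It held that a 4-pyridyl ring should give some delocalization, wrongly as regards that charge, which cannot spread into a group on the middle carbon. It added that the ring's nitrogen should make it electron withdrawing. The forecaster concluded that the ethoxy member would have the lower barrier. It guessed a figure for the gap as well.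

What follows is electronic energy at ωB97M-V/def2-TZVP on geometries from B3LYP-D3(BJ)/def2-SVP in the gas phase, with each barrier counted from the reactant at its lowest located minimum, wherever nothing else is named. The blind forecast that the ethoxy member would have the lower barrier does not hold: the barrier in electronic energy above the reactant at its lowest located minimum at ωB97M-V/def2-TZVP//B3LYP-D3(BJ)/def2-SVP in the gas phase for the ethoxy member, 30.8 kcal/mol, is higher than that for the 4-pyridyl member, 23.9 kcal/mol. As for the size of the gap, the blind forecast of 3.0 kcal/mol for the gap by which the ethoxy member would lie below the other, both barriers taken in electronic energy above the reactant at its lowest located minimum at ωB97M-V/def2-TZVP//B3LYP-D3(BJ)/def2-SVP in the gas phase, came out 9.9 kcal/mol too large. I keep one figure in hand: the barrier in electronic energy above the reactant at its lowest located minimum at ωB97M-V/def2-TZVP//B3LYP-D3(BJ)/def2-SVP in the gas phase of the ethoxy member lies 6.9 kcal/mol above that of the 4-pyridyl member.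

What do the two transition states look like? Bond orders are Wiberg bond orders in the IAO basis and charges are IAO charges, at B3LYP-D3(BJ)/def2-SVP. The transition state is early in both members.

The group stands beside C6, and C6 is the carbon that loses O7. How far has O7-C6 come? The share of its change in bond order that O7-C6 has made at the transition state of the ethoxy member, 46%, is larger than that at the transition state of the 4-pyridyl member, 40%. And the forming bond at the other end of the ring, C9-C4? The share of its change in bond order that C9-C4 has made at the transition state of the ethoxy member, 23%, is smaller than that at the transition state of the 4-pyridyl member, 32%. Within the ethoxy member, at the transition state of the ethoxy member, O7-C6 is further along than C9-C4.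

I move to where the step ends. The reaction energy in electronic energy between the reactant and the product, each at its lowest located minimum at ωB97M-V/def2-TZVP//B3LYP-D3(BJ)/def2-SVP in the gas phase for the 4-pyridyl member, -37.2 kcal/mol, and that for the ethoxy member, -37.9 kcal/mol, are about the same.

Now the carbons of the ring, one at a time. I begin at C9, on the methoxy side. The charge on C9 at the transition state of the 4-pyridyl member, -0.35 e, and that at the transition state of the ethoxy member, -0.36 e, are about the same. I cross to C4, the carbon that takes up C9. The charge on C4 at the transition state of the ethoxy member, -0.27 e, is more negative than that at the transition state of the 4-pyridyl member, -0.22 e. That leaves C6, the carbon that lets go of O7. The charge on C6 at the transition state of the 4-pyridyl member, -0.09 e, is more positive than that at the transition state of the ethoxy member, -0.16 e.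

Does the charge on C6 at the transition state go along with the barrier?

In this pair the lower barrier in electronic energy above the reactant at its lowest located minimum at ωB97M-V/def2-TZVP//B3LYP-D3(BJ)/def2-SVP in the gas phase goes with the less negative charge on C6 at the transition state.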